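`[c:2]1([n:7](cn[cH:8]1)[CH2:9]CNc1cccc2c1cccc2)-[c:10]1[c:1](c(cc[c:6]1[F:5])O)[F:4]`

My notes start with the rings: a benzene ring and an imidazole ring, joined by the single bond C10-C2, `[c:2]1([n:7](cn[cH:8]1)[CH2:9]CNc1cccc2c1cccc2)-[c:10]1[c:1](c(cc[c:6]1[F:5])O)[F:4]`. The benzene ring also carries a hydroxy group on the carbon beside C1, and the imidazole ring carries a side chain that runs through an amino nitrogen onto a naphthalene ring system. The hydroxy group and the naphthalene both sit several bonds away from C10-C2. OrbMol v2 (a neural network potential) provided geometries and energies. Start and end are drawn alike, with no bond made or broken, and the whole event is rotation about C10-C2. The motion is a biaryl-type turn through the plane. Next to the axis, N7 bears a methylene carbon, C8 bears a hydrogen, C6 bears a fluorine and C1 bears a fluorine. Those are the atoms to watch, with C6 and C1 on the benzene side and N7 and C8 on the imidazole side. Going through the plane brings C6 past C8 and C1 past N7. Keep the labels straight for the contacts: F5 sits on C6, H8 sits on C8, F4 sits on C1, and H9 is a hydrogen on the methylene carbon attached to N7.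

The drawing leaves several things open. How far from the plane do the rings sit before the turn and after it, and how near the plane does the saddle point come? How tight do the fluorine contacts get on each side? Does the axis bond stretch, and does the angle at C2 open up? What does the passage cost in energy, and do the end points sit at the same level?

Geometry comes first, at the three points. At the transition state the twist of one ring against the other comes to 6°; it is about 65° before the turn and about 55° after the turn. The dihedral angle C6-C10-C2-N7 measures -172° in the transition structure. Now the contacts. Where C6 passes C8, F5···H8 closes to 2.07 Å at the saddle, and at the transition state, where C1 meets N7, F4···H9 is down to 2.09 Å. Next, the axis itself. C10-C2 is 1.47 Å before the turn, 1.48 Å in the transition structure and 1.47 Å after the turn. Before moving on, a word on where the numbers in these notes stand. The potential approximates ωB97M-V with def2-TZVPD. The last geometric entry sits at the imidazole end of the axis. The angle C10-C2-N7 reads 130° in the transition state, against 123° before the turn and 123° after the turn. Energies now, with the reference fixed. Barriers start from the first minimum, as gas-phase electronic energy. The turn passes over a saddle point 9.8 kcal/mol above the start. The barrier belongs to one initial conformer. The end lies at 0.1 kcal/mol against the start, which counts as level. Only this passage was computed, not the one that brings C6 past N7.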